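How far along its path does the saddle point of this step lie, and where does that stand among steps of its kind?

Let us start with what is drawn and with the groups on and next to the reacting atoms: `O=[c:8]1[o:4][n:2][c:6]([CH2:7]c2ccc(-c3ccoc3)cc2)[o:9]1>>O=[C:8]=[O:4].c1cc(-c2ccc([CH2:7][N:2]=[C:6]=[O:9])cc2)co1`.

The molecule on the left is built on a five-membered ring of two carbons, two oxygens and one nitrogen, with a carbonyl oxygen outside the ring on one of the carbons. That carbon is C8, and it sits between O4 and O9. N2 has O4 on one side and C6 on the other, and it bears no substituent of its own. C6 lies between N2 and O9 and carries the side chain. The chain begins with C7, a methylene carbon with two hydrogens, bonded to C6 on one side and to a benzene ring on the other. That benzene ring bears a furan ring at the position para to C7, attached through a furan carbon one atom removed from the furan oxygen. Every atom of the five-membered ring carries a label, and C7 joins them as the one labelled atom outside it. On the right stand two molecules: carbon dioxide, made of C8, O4 and the carbonyl oxygen, and the isocyanate, in which C7 is bonded to N2 and the chain runs on through C6 to O9.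

As drawn, from left to right, this step is a loss of carbon dioxide from a dioxazolone to an isocyanate (the Lossen type).

Now the bonds, atom by atom. C7-N2 forms, and it is the one new bond of the step. C7-C6 breaks: the methylene carbon, with the benzene ring and the furan ring that it carries, changes its partner from C6 to N2. N2-O4 breaks, and C8-O9 breaks, and these two losses open the ring on both sides of C8 and O4. That makes three bonds that break and one that forms. C6-O9 rises to a double bond, and O4-C8 rises to a double bond. The two hydrogens on C7 stay where they are from left to right. N2, C6 and O9 end up in one chain on the methylene carbon, and C8, O4 and the carbonyl oxygen leave as a molecule of their own.

At B3LYP-D3(BJ)/def2-SVP in the gas phase: electronic energies, counted from the minimum at the reactant end of the path; a bond's progress is the share made of its change in Wiberg bond order between the path's two ends.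

37.0 kcal/mol up to the saddle point, -44.7 kcal/mol from end to end of the path.

At the saddle point C7-N2 measures 2.24 Å (bond order 0.12), C7-C6 measures 1.58 Å (bond order 0.80), N2-O4 measures 1.93 Å (bond order 0.35) and C8-O9 measures 2.14 Å (bond order 0.19).

44%: so far, on the mean, the four forming and breaking bonds have come at the saddle point; over 65 steps of the class, computed alike, the median is 45%, and the middle eight tenths run from 44% to 46%: this step lies at the lower edge of that span, within a point of its end.

Of these steps the half with a reaction energy of -46.0 kcal/mol or under has its saddle points at a median of 45%, the other half at 46%: within a point of each other: in this class the two halves do not part; this step is of the less downhill half.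

Three classes computed alike, in the order of their median reaction energies, each with that median and with the median of how far the bonds have come at its saddle points: this step's class, 65 steps: -46.0 kcal/mol, 45%; a transfer of two hydrogens from an amine borane to an imine, 36 steps: -19.1 kcal/mol, 38%; a [1,7]-sigmatropic hydrogen shift, 67 steps: -3.7 kcal/mol, 49%.

Eight of ten or more of the steps of this step's class keep within one point of its median; allow for as much on a next step of the class.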